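When `[N-]=[N+]=Nc1ccccc1Cl` meets `C=COC(C)=O`, which nitrogen bonds to which carbon, and how do the two ways of joining them compare?

Let us begin with what the two paths share: the starting structures. In the labelled azide, `Clc1ccccc1[N:3]=[N+:8]=[N-:4]`, N3 carries the chlorophenyl ring, N8 is the central nitrogen with the formal positive charge, and N4 is the terminal nitrogen with the formal negative charge. In the labelled alkene, `CC(=O)O[CH:1]=[CH2:6]`, C1 carries the oxygen of the ester group and C6 is the methylene end. N3 and N4 each take one alkene carbon, and a five-membered ring closes through N8.

What differs is which nitrogen goes to which carbon. On the path named substituted carbon at terminal nitrogen, N3-C6 and N4-C1 form: `Clc1ccccc1[N:3]=[N+:8]=[N-:4].CC(=O)O[CH:1]=[CH2:6]>>CC(=O)O[C@H:1]1[N:4]=[N:8][N:3](c2ccccc2Cl)[CH2:6]1`. On the path named substituted carbon at substituted nitrogen, N3-C1 and N4-C6 form: `Clc1ccccc1[N:3]=[N+:8]=[N-:4].CC(=O)O[CH:1]=[CH2:6]>>CC(=O)O[C@@H:1]1[N:3](c2ccccc2Cl)[N:8]=[N:4][CH2:6]1`. The two products are `CC(=O)O[C@@H:1]1[CH2:6][N:3](c2ccccc2Cl)[N:8]=[N:4]1` and `CC(=O)O[C@H:1]1[CH2:6][N:4]=[N:8][N:3]1c1ccccc1Cl`, in that order. In each of them, C1-C6 drops to a single bond, and N3-N8 drops to a single bond as well.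

That leaves three open questions. How far have the new bonds come at each transition state? How high is each barrier? And how is charge spread over the reacting atoms there?

On each path the reacting atoms of the transition state form a ring of five atoms. By bond order is meant the Wiberg bond order in the IAO basis, by charge the IAO charge, at B3LYP-D3(BJ)/def2-SVP. Take each path in turn. N3-C6 stands at 37% of its change in bond order at the transition state of the substituted carbon at terminal nitrogen path, and N4-C1 stands at 38% of its change in bond order. Turning to the other path, N3-C1 stands at 30% of its change in bond order at the transition state of the substituted carbon at substituted nitrogen path, and N4-C6 stands at 41% of its change in bond order. In the calculation, the transition state is early in both paths.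

Now the heights. What follows is electronic energy at ωB97M-V/def2-TZVP on geometries from B3LYP-D3(BJ)/def2-SVP in the gas phase, with each barrier counted from the separated molecules, wherever nothing else is named. Set side by side, going from the substituted carbon at terminal nitrogen path to the substituted carbon at substituted nitrogen path lowers the barrier in electronic energy above the separated molecules at ωB97M-V/def2-TZVP//B3LYP-D3(BJ)/def2-SVP in the gas phase by 5.5 kcal/mol, from 20.6 kcal/mol to 15.1 kcal/mol. Of the two, the substituted carbon at substituted nitrogen path is favoured over the substituted carbon at terminal nitrogen path, of the paths computed. Beside these stands a second pair of barriers: the barrier in electronic energy above the separated molecules at B3LYP-D3(BJ)/def2-SVP in the gas phase on the substituted carbon at terminal nitrogen path, 15.0 kcal/mol, is higher than that on the substituted carbon at substituted nitrogen path, 9.3 kcal/mol.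

Each path also has its reaction energy. Ring closure on the terminal-nitrogen path comes to a reaction energy of -31.9 kcal/mol in electronic energy between the separate, relaxed molecules of the two sides at ωB97M-V/def2-TZVP//B3LYP-D3(BJ)/def2-SVP in the gas phase on the substituted carbon at terminal nitrogen path. Ring closure on the substituted-nitrogen path comes to a reaction energy of -36.9 kcal/mol in electronic energy between the separate, relaxed molecules of the two sides at ωB97M-V/def2-TZVP//B3LYP-D3(BJ)/def2-SVP in the gas phase on the substituted carbon at substituted nitrogen path.

What sets the two transition states apart, atom by atom? Take the alkene carbons. On the terminal-nitrogen path they carry a charge of 0.04 e on C1 at the transition state of the substituted carbon at terminal nitrogen path and a charge of -0.27 e on C6. On the substituted-nitrogen path they carry a charge of 0.08 e on C1 at the transition state of the substituted carbon at substituted nitrogen path and a charge of -0.31 e on C6. At the terminal nitrogen, the charge on N4 at the transition state of the substituted carbon at terminal nitrogen path, -0.17 e, is more negative than that at the transition state of the substituted carbon at substituted nitrogen path, -0.14 e. At the nitrogen bearing the ring, the charge on N3 at the transition state of the substituted carbon at substituted nitrogen path, -0.21 e, is more negative than that at the transition state of the substituted carbon at terminal nitrogen path, -0.16 e.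

Does the charge on N3 at the transition state go along with the barrier here?

In this pair the lower barrier in electronic energy above the separated molecules at ωB97M-V/def2-TZVP//B3LYP-D3(BJ)/def2-SVP in the gas phase goes with the more negative charge on N3 at the transition state.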